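`C[CH:3]=[N+:2]=[N-:6].C[C:9](C)=[CH:8]C1CC1`

Student: Which bonds change when these two molecules make one ring?

Tutor: Start with the ring of five reacting atoms, C3, N2, N6, C8 and C9, in `C[CH:3]=[N+:2]=[N-:6].C[C:9](C)=[CH:8]C1CC1>>C[C@H:3]1[N:2]=[N:6][C@H:8](C2CC2)[C:9]1(C)C`. As drawn, from left to right, this step is a 1,3-dipolar cycloaddition of a diazo compound to an alkene. Let us read the drawing atom by atom, one partner at a time. The left partner is `C[CH:3]=[N+:2]=[N-:6]`. Its carbon C3 carries a methyl group and a hydrogen and is doubly bonded to N2, and N2 is doubly bonded to N6. N2 bears the formal plus charge and N6 the formal minus charge. The right partner is `C[C:9](C)=[CH:8]C1CC1`. C9 and C8 share a double bond; C9 carries two methyl groups, and C8 carries a hydrogen and a three-membered carbon ring. So the chain C3, N2, N6 supplies three ring atoms and the pair C9, C8 supplies two.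

Now compare the product, `C[C@H:3]1[N:2]=[N:6][C@H:8](C2CC2)[C:9]1(C)C`. Two new bonds form: C3-C9 closes one side of the ring and N6-C8 closes the other. C3-N2 drops to a single bond, and C9-C8 drops to a single bond. N2 and N6 are drawn with a double bond on both sides of the arrow, and the product carries no formal charges.

That is what the drawing tells us; the rest comes from the calculation, so here are its conventions. Here the level is B3LYP-D3(BJ)/def2-SVP in the gas phase, energies are told in electronic energy and a barrier is measured from the complex of the two partners, save where something else is named. The bond orders are of Wiberg's kind, in the IAO basis.

Keep your eye on the atom pairs C3 with C9 and N6 with C8. 2% into the stretch of the path in which the bonds change, the electronic energy at B3LYP-D3(BJ)/def2-SVP in the gas phase stands at 11.4 kcal/mol above the complex of the two partners; C3-C9 is 2.69 Å long (bond order 0.06), N6-C8 is 2.59 Å long (0.05).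

Where does the transition state lie? The transition state comes at 37% of the stretch of the path in which the bonds change.

How high is that transition state? The calculation finds a barrier that comes to 20.6 kcal/mol above the complex of the two partners, in electronic energy at B3LYP-D3(BJ)/def2-SVP in the gas phase. Beside it stands a barrier that comes to 22.8 kcal/mol above the complex of the two partners, in electronic energy at ωB97M-V/def2-TZVP//B3LYP-D3(BJ)/def2-SVP in the gas phase.

How far have the two forming bonds changed at that transition state? At the transition state the two forming bonds stand, on average, at 33% of their change in bond order; under 40% counts as early and over 60% as late, so it is early; the per cent of the stretch measures something else, the place on the way. The path runs in one stage.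

Now look again at C3-C9 and N6-C8. 49% into the stretch of the path in which the bonds change, the electronic energy at B3LYP-D3(BJ)/def2-SVP in the gas phase stands at 18.5 kcal/mol above the complex of the two partners; C3-C9 is 2.14 Å long (bond order 0.51), N6-C8 is 2.16 Å long (0.45). The point at 49% of that stretch is not the path's end: its energy stands 45.0 kcal/mol above the minimum at the product end of the path. The step has a -26.5 kcal/mol reaction energy between the minima at the two ends of the path, in electronic energy at B3LYP-D3(BJ)/def2-SVP in the gas phase. With the geometries unchanged, a better level, ωB97M-V/def2-TZVP, gives this step a reaction energy of -35.5 kcal/mol.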